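At the reactant end of the path two separate molecules lie side by side: `Br[C:6]#[N+:1][O-:4]` and `CO[C:7]1=[CH:8]CCCC1`. The first is a chain of four atoms. Bromine sits on C6, C6 is drawn with a triple bond to N1, N1 carries the formal positive charge, and the terminal O4 carries the formal negative charge. The second is a six-membered carbon ring with one double bond, C7-C8. C7 bears the methoxy group, while C8 bears a hydrogen atom. The product is `CO[C@:7]12CCCC[C@H:8]1[O:4][N:1]=[C:6]2Br`, and a reading of the two sides gives the list of changes. C6-C7 forms. O4-C8 forms. C6-N1 drops to a double bond, and C7-C8 drops to a single bond. The new five-membered ring of the product shares the C7-C8 edge with the carbocycle, so the product is bicyclic, with the methoxy group at one ring junction and the hydrogen atom at the other. At the saddle point the reacting atoms O4, N1, C6, C7 and C8 form a ring of five atoms.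

The drawn structures leave several things open. Does the path run through one stage or through an intermediate? Where on the path does the transition state lie? How long are the two new bonds there, and how high is the barrier? Where on the path does each of the two new bonds reach the middle of its change?

Two conventions are needed for the walk along the path. For the energies, unless something else is named, an energy here is an electronic energy at B3LYP-D3(BJ)/def2-SVP in the gas phase, and a barrier is counted from the complex of the two partners. For the electronic structure, the bond orders are of Wiberg's kind, in the IAO basis and the charges are IAO charges.

As to the form of the profile, the path has a single stage. The place to look next is the top of the profile, where the two contacts between the partners, one at the bromine-bearing carbon and one at the oxygen end, can be set side by side. In the calculation, at 25% of the stretch of the path in which the bonds change the electronic energy at B3LYP-D3(BJ)/def2-SVP in the gas phase is 12.9 kcal/mol above the complex of the two partners, with C6-C7 at 2.29 Å (bond order 0.23), O4-C8 at 2.42 Å (0.18). The saddle point itself is located nearby, as the transition state comes at 26% of the stretch of the path in which the bonds change. On the measure of bond change, judged by how far the bond changes have come, the transition state is early. The height of this point is a barrier in electronic energy above the complex of the two partners at B3LYP-D3(BJ)/def2-SVP in the gas phase that comes to 12.9 kcal/mol. A single-point energy on the same geometry yields a barrier in electronic energy above the complex of the two partners at ωB97M-V/def2-TZVP//B3LYP-D3(BJ)/def2-SVP in the gas phase that comes to 16.8 kcal/mol.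

Beyond the top, the quantity to follow is the bond order of each new bond, and the question is where each passes the midpoint of its change. For the carbon-carbon bond, C6-C7 is half changed at 44% of the stretch of the path in which the bonds change. For the carbon-oxygen bond, O4-C8 is half changed at 51% of that stretch.

What remains is the product end of that stretch, where the five-membered ring is closed but the lengths of its two new bonds are not yet those of the finished bicycle. The stretch ends as follows: at 100% of the stretch of the path in which the bonds change the electronic energy at B3LYP-D3(BJ)/def2-SVP in the gas phase is 35.8 kcal/mol below the complex of the two partners, with C6-C7 at 1.57 Å (bond order 0.92), O4-C8 at 1.61 Å (0.84).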